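Student: In `C[n:5]1[n:6][cH:9][n:8][n:2]1>>C[N-:5][N+:6]#[CH:9].[N:8]#[N:2]`, which bonds change, and what does the calculation say about the barrier?

Tutor: Two bonds have to break, C9-N8 and N5-N2. As drawn, from left to right, this step is a loss of dinitrogen from a 2-substituted tetrazole to a nitrile imine. The reactant, `C[n:5]1[n:6][cH:9][n:8][n:2]1`, is a five-membered ring of four nitrogen atoms and one carbon atom, running N5, N6, C9, N8, N2 and back to N5. N5 carries a methyl group, and C9 carries one hydrogen. The neighbouring atoms N8 and N2 leave the ring as dinitrogen, `[N:8]#[N:2]`, with N2-N8 drawn as a triple bond. The other product, `[CH:9]#[N+:6][N-:5]C`, is an open chain: the methyl group on N5, which has a formal negative charge, then N6, which has a formal positive charge, then C9 with its hydrogen. C9-N6 is drawn there as a triple bond. The geometries are those optimised in the gas phase, and a solvent model enters by single-point energies on them; the zero of every barrier is the reactant at its lowest located minimum; barriers are told in electronic energy, at B3LYP-D3(BJ)/def2-SVP. For this step a barrier of 45.8 kcal/mol in the gas phase stands beside one of 49.4 kcal/mol in a conductor-like polarizable continuum model of acetonitrile, and the shift is +3.6 kcal/mol. Across the 274 steps counted in this class, eight of ten shifts lie from +1.0 kcal/mol to +3.6 kcal/mol, around a median of +3.0 kcal/mol; this step is one of the counted; it lies at the upper edge of that span. As for a further step of this class, add 3.0 kcal/mol to the value in the gas phase, and the result estimates that step's barrier in the conductor-like model of acetonitrile; that estimate has a margin of 2.0 kcal/mol, the farthest that the span runs from its median; the margin takes up the spread of the shift: how near a continuum model comes to a real solvent is another matter; with 2.0 kcal/mol of margin on 3.0 kcal/mol, eight cases of ten share the sign of the shift, while its size runs from +1.0 kcal/mol to +3.6 kcal/mol. With this step's own numbers the rule reads 45.8 kcal/mol plus 3.0 kcal/mol, or 48.8 kcal/mol, and the calculation in the conductor-like model of acetonitrile has 49.4 kcal/mol; the gap, 0.6 kcal/mol, lies inside the margin; with nothing added the gap would be 3.6 kcal/mol.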